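`C[Si](C)(C)[C-:9]([CH:5]=[CH2:6])[N+:3](C)=[CH2:1]>>C[Si](C)(C)[C:9]1=[CH:5][CH2:6][CH2:1][N:3]1C`

`CC(C)(C)[C-:9]([CH:5]=[CH2:6])[N+:3](C)=[CH2:1]>>CC(C)(C)[C:9]1=[CH:5][CH2:6][CH2:1][N:3]1C`

The two reactions drawn here belong to one class: read from left to right, each is a 1,5-electrocyclisation of a C-vinyl azomethine ylide.

Common to both reactions is the reacting skeleton. C9 carries the formal negative charge and is bonded to N3 and to the vinyl carbon C5, which is double-bonded to the terminal methylene carbon C6. N3 carries the formal positive charge, a methyl group and a double bond to the methylene carbon C1. The chain C1, N3, C9, C5, C6 is the five-atom system of each ylide, with C1 and C6 at its two ends. In each reaction C1-C6 forms, and no bond breaks as drawn. In the same step N3-C1 drops to a single bond, C5-C6 drops to a single bond, and C9-C5 rises to a double bond. The one group that differs stands on C9: in the trimethylsilyl member it is a trimethylsilyl group, attached through silicon, and in the tert-butyl member a tert-butyl group, attached through its quaternary carbon. C9 is no end of the new bond; it lies two bonds from C1 and two bonds from C6. Each product is a neutral five-membered ring with one nitrogen and four carbons. In that ring N3 keeps its methyl group, and C9, beside the nitrogen, keeps the varied group and stands on the ring double bond.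

The barriers are told in electronic energy, in the gas phase; at 1.0 kcal/mol or less a gap counts as too close to call; either member's barrier starts from the reactant at its lowest located minimum; each structure is the one optimised at B3LYP-D3(BJ)/def2-SVP, whatever the level of its energy.

The barriers at B3LYP/def2-SVP are 9.2 kcal/mol for the trimethylsilyl member and 6.4 kcal/mol for the tert-butyl member; between the two lies a gap of 2.8 kcal/mol, the tert-butyl member being the lower.

For the trimethylsilyl member the barrier at B3LYP-D3(BJ)/def2-SVP is 9.2 kcal/mol, for the tert-butyl member it is 6.3 kcal/mol; the gap is 2.9 kcal/mol, and the lower barrier is the tert-butyl member's.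

The barriers move by 0.0 kcal/mol for the trimethylsilyl member and by -0.1 kcal/mol for the tert-butyl member between B3LYP/def2-SVP and B3LYP-D3(BJ)/def2-SVP; the gap, the tert-butyl member's barrier less the trimethylsilyl member's, goes from -2.8 kcal/mol to -2.9 kcal/mol: a move of 0.1 kcal/mol.

For the 123 pairs counted in this class, which 79 reactions make up, a single barrier moves by a median of 0.2 kcal/mol, the gap of a pair by a median of 0.1 kcal/mol, signs left aside; eight of ten gaps keep within 0.6 kcal/mol; where the gap is called at B3LYP/def2-SVP, in 65 pairs, the order holds at B3LYP-D3(BJ)/def2-SVP in 59, turns in none and is too close to call in 6; this pair is one of those counted.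

If a further pair of this class is in question, the estimate of the gap at B3LYP-D3(BJ)/def2-SVP is the gap at B3LYP/def2-SVP, to within 0.6 kcal/mol in eight cases of ten; a barrier by itself moves by 0.2 kcal/mol in the median, at least twice as far as a gap (0.1 kcal/mol); these numbers are on the change of level alone, not on how true either level is.

For this pair the gap's move is 0.1 kcal/mol: within the 0.6 kcal/mol of eight in ten; the order of the two holds, with the tert-butyl member the lower at B3LYP/def2-SVP as at B3LYP-D3(BJ)/def2-SVP.

How often such an estimate holds was counted on some computed cases of the class; for further cases it may hold less often.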